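Begin with the reacting atoms as drawn. In `C[C:9](C)=[S+:8][O-:6]` the carbon C9 carries two methyl groups and is double-bonded to S8. S8 bears a positive formal charge and is joined to O6, which bears a negative one. In `C[C:3]#[C:4]C(OC)OC` the triple bond runs between C3 and C4. C3 bears a methyl group, and C4 bears a carbon with two methoxy groups, the dimethyl acetal.

What has to be settled is which end of the triple bond meets which end of the three-atom chain C9, S8, O6. Two answers exist. On path 2, C9-C4 forms and O6-C3 forms, as in `C[C:9](C)=[S+:8][O-:6].COC(OC)[C:4]#[C:3]C>>COC(OC)[C:4]1=[C:3](C)[O:6][S:8][C:9]1(C)C`. On path 1, C9-C3 forms and O6-C4 forms, and the product is `COC(OC)[C:4]1=[C:3](C)[C:9](C)(C)[S:8][O:6]1`. In both products a five-membered ring holds O6, S8, C9, C3 and C4. In both, C9-S8 drops to a single bond and C4-C3 drops to a double bond. The products differ in the placing of the ring atoms: on path 2 C9 is bonded to the acetal-bearing C4, and on path 1 it is bonded to the methyl-bearing C3.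

What could be said from these structures with no calculation at hand? The forecaster reasoned that C9 would be the nucleophilic end of the dipole, but was probably mistaken, since in a sulfine like this one that end is normally the oxygen. It reasoned that the acetal group would act as an inductive acceptor and would leave C3 as the electrophilic carbon of the alkyne. On that reasoning, C9 should bond to C3, and O6 should bond to C4. The forecaster argued that the approach of C9 to C4 would force the two largest substituents against each other. It thought that the small oxygen end would meet the acetal-bearing carbon with ease on path 1. The forecaster expected that path 1 would have the lower barrier, and it judged that the gap would be moderate.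

Energies are given in electronic energy at ωB97M-V/def2-TZVP//B3LYP-D3(BJ)/def2-SVP in the gas phase, unless something else is named, and a barrier is counted from the separated molecules. Concerning the two barriers, the blind forecast that path 1 would have the lower barrier does not hold: the barrier in electronic energy above the separated molecules at ωB97M-V/def2-TZVP//B3LYP-D3(BJ)/def2-SVP in the gas phase on path 2, 21.4 kcal/mol, is lower than that on path 1, 25.1 kcal/mol. The blind forecast of 2.5 kcal/mol for the gap by which path 1 would lie below the other, both barriers taken in electronic energy above the separated molecules at ωB97M-V/def2-TZVP//B3LYP-D3(BJ)/def2-SVP in the gas phase, came out 6.2 kcal/mol too large.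

How wide is the gap between the two barriers themselves? The barrier in electronic energy above the separated molecules at ωB97M-V/def2-TZVP//B3LYP-D3(BJ)/def2-SVP in the gas phase of path 1 lies 3.7 kcal/mol above that of path 2, and path 2 is favoured over path 1, of the paths computed.

A barrier is a height, and the next thing to know is the structure at the top. How close do the new partners stand there? In each transition state the reacting atoms form a ring of five atoms. The optimised structure on path 2 has 2.26 Å for C9-C4 and 2.18 Å for O6-C3 at the transition state of path 2. On path 1 the saddle point has 2.30 Å for C9-C3 and 2.11 Å for O6-C4 at the transition state of path 1.

How far have the forming bonds come at those distances? A length alone leaves that open, and a bond order is the measure to ask for. Bond orders are Wiberg bond orders in the IAO basis, at B3LYP-D3(BJ)/def2-SVP. On that measure, the mean share of their change in bond order that the two forming bonds have made at the transition state of path 2, 30%, and that at the transition state of path 1, 30%, are about the same. Where on the path do the two saddle points stand? The transition state is early in both paths. Do the two forming bonds keep pace with each other within a path? The synchronicity at the transition state of path 1, 0.96, is larger than that at the transition state of path 2, 0.88.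

What of the far side of each saddle point, the two ring products themselves? The reaction energy in electronic energy between the separate, relaxed molecules of the two sides at ωB97M-V/def2-TZVP//B3LYP-D3(BJ)/def2-SVP in the gas phase on path 2, -49.9 kcal/mol, is lower than that on path 1, -46.8 kcal/mol.

One comparison remains. The barrier in electronic energy above the separated molecules at B3LYP-D3(BJ)/def2-SVP in the gas phase on path 2, 11.4 kcal/mol, is lower than that on path 1, 15.3 kcal/mol.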